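How high is the barrier when the carbon radical in this substrate meets the acrylonitrile? Here is the step as drawn: `CC(CNC([C@H](CC(C)C)NC([C@H]1[CH:1]N1)=O)=O)C.[CH2:6]=[CH:4]C#N>>N#C[CH:4][CH2:6][C@H:1]1N[C@H]1C(=O)N[C@H](C(=O)NCC(C)C)CC(C)C`. The drawing shows an attack of a carbon radical on an alkene with an acceptor group.

Begin with the substrate. It carries a three-membered ring of two carbons and one nitrogen. C1 is a member of that ring, bonded to the ring nitrogen and to the other ring carbon, and it bears the unpaired electron. That other ring carbon carries the amide carbonyl of the chain. Now look at the acrylonitrile. C6 is the methylene end of the double bond, and C4 carries the cyano group.

Which bonds change? One bond forms, C1-C6, and none breaks. C6-C4 falls to a single bond, and in the product the unpaired electron sits on C4, next to the cyano group.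

That leaves you with some open questions. How far apart are C1 and C6 at the transition state? What has happened to C6-C4 there? What does the climb cost?

Take the geometry. The transition state has C1-C6 of length 2.36 Å at the transition state and C6-C4 measuring 1.35 Å at the saddle point. Put the alkene bond on either side of that picture and you get C6-C4 measuring 1.33 Å at the reactant end of the path and C6-C4 measuring 1.49 Å at the product end. The new bond appears with C1-C6 at 1.53 Å at the path's product end.

Now the energy. For the numbers that come next, the measure is gas-phase electronic energy, from the two partners' complex. OrbMol v2 (a neural network potential) supplied energies and structures. So how high is it? The computation finds a 7.0 kcal/mol barrier. And the overall balance of the step? It comes with a -31.7 kcal/mol reaction energy, between the path's two minima. The start is one located arrangement of the partners, in one conformer, which need not be the lowest. The potential was trained to match ωB97M-V in def2-TZVPD.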